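Start with what sits at the reacting atoms of the reactant, `Fc1ccc(-c2ccc[c:9]([N+:7]#[C-:3])c2)cc1`. C9 is a carbon of a benzene ring, N7 is bonded directly to it, and C3 is bonded to N7 and to nothing else. The product is `Fc1ccc(-c2ccc[c:9]([C:3]#[N:7])c2)cc1`. The step drawn here, read from left to right, is a rearrangement of an isocyanide to a nitrile.

Look around C9 as drawn. Its two ring neighbours each carry a hydrogen, so the isocyano group in the reactant and the cyano group in the product have no other substituent right beside them. Past one of those neighbours comes the carbon that bears the second ring, and that places the second ring meta to C9. The second ring is a para-fluorophenyl group: its fluorine stands opposite the carbon that joins the two rings. The molecule is thus a biaryl, with two benzene rings of six carbons each joined by one single bond. The fluorine and the second ring appear unchanged in both drawings, and so does every hydrogen.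

Now compare the two drawings atom by atom. C9-N7 breaks and C9-C3 forms: one bond is lost, one is new, and both of them sit on the same ring carbon. C3 and N7 are joined to each other in both drawings, by a triple bond each time, so that pair stays a unit and only its attachment to the ring changes ends. In the reactant, the ring holds the pair by N7, and C3 is the outer atom; in the product, the ring holds it by C3, and N7 is the outer atom. The formal charges belong to the drawing of the reactant: N7 carries a plus and C3 a minus. In the product, the same two atoms carry no formal charge. No partner comes in from outside and nothing leaves: the step involves one molecule, and reactant and product have the same atoms. The three atoms to watch along the path are C9, C3 and N7, and the two bonds to watch are C9-C3 and C9-N7.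

At B3LYP-D3(BJ)/def2-SVP in the gas phase: electronic energies, counted from the minimum at the reactant end of the path; a bond's progress is the share made of its change in Wiberg bond order between the path's two ends. The step has a barrier of 42.2 kcal/mol and a reaction energy of -19.2 kcal/mol. The saddle point has C9-C3 at 1.64 Å (bond order 0.68) and C9-N7 at 1.78 Å (bond order 0.45). 60%: so far, on the mean, the two forming and breaking bonds have come at the saddle point; over 195 steps of the class, computed alike, the median is 61%, and the middle eight tenths run from 53% to 62%: this step lies inside that span. Three classes computed alike, in the order of their median reaction energies, each with that median and with the median of how far the bonds have come at its saddle points: 149 steps of the kind a 1,3-dipolar cycloaddition of a nitrile imine to an alkyne: -107.9 kcal/mol, 15%; this step's own class, 195 steps: -19.3 kcal/mol, 61%; 90 steps of the kind a retro-Diels-Alder loss of an alkyne from a 7-oxanorbornadiene to a furan: +11.2 kcal/mol, 60%. On a next step of this step's class allow for 8 points to either side of the class's median: eight of ten or more of its steps lie within that.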